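`C[C:1]1(C)[C:5](=O)[CH:8]=[C:3]1c1ccccc1F`

Let us look at what sits where on the board. We have a four-membered ring carrying a ketone. Around that ring, C1 carries two methyl groups, C3 carries an ortho-fluorophenyl group, C8 carries one hydrogen, and C5 is the carbonyl carbon, joined to both C1 and C8. We write the whole step out: `C[C:1]1(C)[C:5](=O)[CH:8]=[C:3]1c1ccccc1F>>C[C:1](C)=[C:3](c1ccccc1F)[CH:8]=[C:5]=O`.

The step drawn here, read from left to right, is an electrocyclic ring opening of a cyclobutenone to a vinylketene.

Following the drawing, C5-C1 breaks, C5-C8 rises to a double bond, C3-C1 rises to a double bond, and C8-C3 drops to a single bond. What should we make of this before we see any energy? The forecaster reasoned that C5-C1 has to lengthen considerably before the new pi interactions compensate. The forecaster argued that the two methyl groups on C1 should help a little by stabilising partial positive charge there. The forecaster judged the net effect of the ortho-fluorophenyl group on the barrier to be small. The forecaster reasoned that the gain from opening the ring is nearly balanced by the cost of the ketene and the lost sigma bond. It thought that the new alkene between C1 and C3 and the aryl conjugation tilt the step closer to thermoneutral. The forecaster expected the step to end slightly uphill in electronic energy.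

Now we fix our terms: unless something else is named, an energy here is an electronic energy at ωB97M-V/def2-TZVP on geometries from B3LYP-D3(BJ)/def2-SVP in the gas phase, and a barrier is counted from the reactant at its lowest located minimum. How high is the climb? The saddle point of this opening gives a 31.7 kcal/mol barrier in electronic energy above the reactant at its lowest located minimum at ωB97M-V/def2-TZVP//B3LYP-D3(BJ)/def2-SVP in the gas phase. The blind forecast of 29.0 kcal/mol for the barrier in electronic energy above the reactant at its lowest located minimum at ωB97M-V/def2-TZVP//B3LYP-D3(BJ)/def2-SVP in the gas phase came out 2.7 kcal/mol too low.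

Let us keep the saddle point and change the kind of energy, one term at a time. With the zero-point term we have a 29.9 kcal/mol barrier in electronic energy with zero-point energy above the reactant at its lowest located minimum at ωB97M-V/def2-TZVP//B3LYP-D3(BJ)/def2-SVP in the gas phase. The enthalpy of activation is the enthalpy of the saddle point minus that of the reactant, so it carries the vibrational and thermal terms that the bare electronic energy leaves out. Here we write down a 29.9 kcal/mol barrier in enthalpy above the reactant at its lowest located minimum at ωB97M-V/def2-TZVP//B3LYP-D3(BJ)/def2-SVP in the gas phase. Passing to free energy brings a 30.1 kcal/mol barrier in free energy (harmonic, 1 atm) above the reactant at its lowest located minimum at ωB97M-V/def2-TZVP//B3LYP-D3(BJ)/def2-SVP in the gas phase. Treating the low modes after Grimme brings a 30.0 kcal/mol barrier in free energy (low modes after Grimme, 1 atm) above the reactant at its lowest located minimum at ωB97M-V/def2-TZVP//B3LYP-D3(BJ)/def2-SVP in the gas phase. Changing the standard state brings a 30.1 kcal/mol barrier in free energy (harmonic, 1 M) above the reactant at its lowest located minimum at ωB97M-V/def2-TZVP//B3LYP-D3(BJ)/def2-SVP in the gas phase and a 30.0 kcal/mol barrier in free energy (low modes after Grimme, 1 M) above the reactant at its lowest located minimum at ωB97M-V/def2-TZVP//B3LYP-D3(BJ)/def2-SVP in the gas phase.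

Now we hold the geometries still and change the method. On the geometries optimised at B3LYP-D3(BJ)/def2-SVP, the saddle point's and those of the minima on both sides, the barrier in electronic energy above the reactant at its lowest located minimum in the gas phase comes to 28.4 kcal/mol at B3LYP-D3(BJ)/def2-SVP, 29.0 kcal/mol at B3LYP/6-31G(d), 31.0 kcal/mol at M06-2X/6-311+G(d,p), 30.0 kcal/mol at PBE0-D3(BJ)/def2-TZVP and 31.7 kcal/mol at ωB97M-V/def2-TZVP. Taking the methods in turn, in electronic energy in the gas phase, the change from B3LYP-D3(BJ)/def2-SVP to B3LYP/6-31G(d)//B3LYP-D3(BJ)/def2-SVP moves the barrier, counted from the reactant at its lowest located minimum, by 0.6 kcal/mol, which counts as about the same. Next, in electronic energy in the gas phase, the change from B3LYP-D3(BJ)/def2-SVP to M06-2X/6-311+G(d,p)//B3LYP-D3(BJ)/def2-SVP raises the barrier, counted from the reactant at its lowest located minimum, by 2.6 kcal/mol. Then, in electronic energy in the gas phase, the change from B3LYP-D3(BJ)/def2-SVP to PBE0-D3(BJ)/def2-TZVP//B3LYP-D3(BJ)/def2-SVP raises the barrier, counted from the reactant at its lowest located minimum, by 1.6 kcal/mol.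

Where does the step lead? We note a 2.5 kcal/mol reaction energy in electronic energy between the minima at the two ends of the path at B3LYP-D3(BJ)/def2-SVP in the gas phase. We also have a 2.6 kcal/mol reaction energy in electronic energy between the minima at the two ends of the path at ωB97M-V/def2-TZVP//B3LYP-D3(BJ)/def2-SVP in the gas phase. The board ends with a 3.3 kcal/mol reaction energy in electronic energy between the separate, relaxed molecules of the two sides at ωB97M-V/def2-TZVP//B3LYP-D3(BJ)/def2-SVP in the gas phase. The blind forecast of 2.0 kcal/mol for the reaction energy in electronic energy between the separate, relaxed molecules of the two sides at ωB97M-V/def2-TZVP//B3LYP-D3(BJ)/def2-SVP in the gas phase came out 1.3 kcal/mol too low, which counts as a hit.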